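How high is the barrier of the step `CC[CH:7]=[N+:1]=[N-:8].CC(C)[C:3]#[CH:6]>>CC[C@H:7]1[N:1]=[N:8][C:3](C(C)C)=[CH:6]1` at each of four levels of theory, when all of them use the structures optimised at B3LYP-D3(BJ)/def2-SVP?

At the saddle point, the reacting atoms C7, N1, N8, C3 and C6 form a ring of five atoms, and the bonds change within that ring. Two bonds form: C7-C6 and N8-C3. In the drawn reactants, C7-N1 is a double bond, and in the product C7-N1 drops to a single bond. C6-C3 is a triple bond in the alkyne and a double bond in the product. N1 carries a formal positive charge and N8 a formal negative one; the product as drawn carries neither. C7 keeps the ethyl group, C3 keeps the isopropyl group, and C6 keeps its hydrogen.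

The step drawn here, read from left to right, is a 1,3-dipolar cycloaddition of a diazo compound to an alkyne.

The saddle point and the minima on both sides were optimised at B3LYP-D3(BJ)/def2-SVP in the gas phase. Every other level is a single point on those structures. Two questions are open. How high is the barrier at the level of the optimisation, and what shift does each single-point level bring?

Barriers are counted from the separated molecules; unless something else is named they are given in electronic energy, in the gas phase, at B3LYP-D3(BJ)/def2-SVP.

For the ring-forming saddle point, the optimisation level itself yields a 10.4 kcal/mol barrier at B3LYP-D3(BJ)/def2-SVP in the gas phase, in electronic energy, above the separated molecules. The whole step comes to a -57.7 kcal/mol reaction energy at B3LYP-D3(BJ)/def2-SVP in the gas phase, in electronic energy, between the separate, relaxed molecules of the two sides.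

The two single points that share a basis set come next, one functional after the other, and the remaining one comes last.

The first of these single points assigns the step a 16.0 kcal/mol barrier at B3LYP/6-31G(d)//B3LYP-D3(BJ)/def2-SVP in the gas phase, in electronic energy, above the separated molecules. For the reaction as a whole it yields a -54.0 kcal/mol reaction energy at B3LYP/6-31G(d)//B3LYP-D3(BJ)/def2-SVP in the gas phase, in electronic energy, between the separate, relaxed molecules of the two sides. What is the shift? Going from B3LYP-D3(BJ)/def2-SVP to B3LYP/6-31G(d)//B3LYP-D3(BJ)/def2-SVP, in electronic energy in the gas phase, raises the barrier, counted from the separated molecules, by 5.6 kcal/mol.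

The second functional on that basis set assigns the step a 12.0 kcal/mol barrier at M06-2X/6-31G(d)//B3LYP-D3(BJ)/def2-SVP in the gas phase, in electronic energy, above the separated molecules. Its figure for the reaction is a -63.2 kcal/mol reaction energy at M06-2X/6-31G(d)//B3LYP-D3(BJ)/def2-SVP in the gas phase, in electronic energy, between the separate, relaxed molecules of the two sides. The shift follows in the same form: going from B3LYP-D3(BJ)/def2-SVP to M06-2X/6-31G(d)//B3LYP-D3(BJ)/def2-SVP, in electronic energy in the gas phase, raises the barrier, counted from the separated molecules, by 1.6 kcal/mol.

The remaining single point assigns the step an 11.8 kcal/mol barrier at PBE0-D3(BJ)/def2-TZVP//B3LYP-D3(BJ)/def2-SVP in the gas phase, in electronic energy, above the separated molecules. Its figure for the reaction is a -62.5 kcal/mol reaction energy at PBE0-D3(BJ)/def2-TZVP//B3LYP-D3(BJ)/def2-SVP in the gas phase, in electronic energy, between the separate, relaxed molecules of the two sides. The last shift completes the answer: going from B3LYP-D3(BJ)/def2-SVP to PBE0-D3(BJ)/def2-TZVP//B3LYP-D3(BJ)/def2-SVP, in electronic energy in the gas phase, raises the barrier, counted from the separated molecules, by 1.4 kcal/mol.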